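`CC[CH:1]=[N+:6]=[N-:4].C1COC([C:2]#[N:8])O1`

Two bonds have to be made in this step, C1-C2 and N4-N8, and you can read both off the reaction as drawn: `CC[CH:1]=[N+:6]=[N-:4].C1COC([C:2]#[N:8])O1>>CC[C@H:1]1[N:6]=[N:4][N:8]=[C:2]1C1OCCO1`. As drawn, from left to right, this step is a 1,3-dipolar cycloaddition of a diazo compound to a cyano group.

Now take the left side apart. In `CC[CH:1]=[N+:6]=[N-:4]`, C1 carries an ethyl group and a hydrogen and is double-bonded to N6, which bears the positive formal charge; N6 in turn is double-bonded to N4, which bears the negative one. In `[N:8]#[C:2]C1OCCO1`, C2 is triple-bonded to N8 and stands on a carbon that sits between the two oxygens of a ring of five atoms. As drawn, no bond breaks outright: C1-N6 drops to a single bond, and C2 and N8 go from a triple to a double bond.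

Now the right side. Follow the atoms round and you close a new ring of five atoms: C1, N6, N4, N8, C2. The ethyl group stays on C1, and C2 still carries the ring with the two oxygens. The drawing has a double bond between N6 and N4 on both sides of the arrow, and the product carries no formal charges.

Keep those five atoms in view as you walk the path from the left side of the arrow to the right. For everything that comes next, the setting, unless another is named: electronic energy, B3LYP-D3(BJ)/def2-SVP, the gas phase, with a barrier measured from the complex of the two partners. Also, by bond order is meant the Wiberg bond order in the IAO basis, by charge the IAO charge.

You have two pairs of atoms to watch, so fix your eye on C1-C2 and N4-N8. 24% of the way along the stretch of the path in which the bonds change, the electronic energy at B3LYP-D3(BJ)/def2-SVP in the gas phase lies 14.5 kcal/mol above the complex of the two partners; C1-C2 measures 2.29 Å (bond order 0.18), N4-N8 measures 2.56 Å (0.10).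

Where does the transition state lie? The transition state is reached at 41% of the stretch of the path in which the bonds change.

How high is that point? The calculation gives a barrier of 17.7 kcal/mol in electronic energy above the complex of the two partners at B3LYP-D3(BJ)/def2-SVP in the gas phase, and alongside it stands a barrier of 19.3 kcal/mol in electronic energy above the complex of the two partners at ωB97M-V/def2-TZVP//B3LYP-D3(BJ)/def2-SVP in the gas phase.

How far have the two forming bonds come there? Early or late is judged here by the bond orders: on average the two forming bonds have come 33% of their way at the transition state (early under 40%, late over 60%), which makes it early; the place on the way, in per cent of the stretch, is a second measure. The path runs in one stage.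

Beyond the transition state, look once more at C1-C2 and N4-N8. 97% of the way along the stretch of the path in which the bonds change, the electronic energy at B3LYP-D3(BJ)/def2-SVP in the gas phase lies 5.4 kcal/mol below the complex of the two partners; C1-C2 measures 1.51 Å (bond order 0.97), N4-N8 measures 1.60 Å (0.89). From the point at 97% of that stretch the energy has 4.5 kcal/mol yet to fall to the minimum at the product end of the path. The step as a whole comes out with a reaction energy that comes to -9.9 kcal/mol in electronic energy between the minima at the two ends of the path at B3LYP-D3(BJ)/def2-SVP in the gas phase.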